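Which groups sit on or next to the reacting atoms in `O=[C:2]=[CH:5]F.C1COC([CH:4]=[O:3])O1>>O=[C:2]1[C@@H:5](F)[C@H:4](C2OCCO2)[O:3]1`? In the ketene, C5 bears a fluorine and a hydrogen and is double-bonded to C2. C2 has no substituent of its own: its other double bond goes to the terminal oxygen. In the aldehyde, C4 bears a hydrogen and is double-bonded to O3. The third neighbour of C4 is a carbon of a five-membered dioxolane ring, the ring carbon that stands between the two ring oxygens and bears a hydrogen.

The step drawn here, read from left to right, is a [2+2] cycloaddition of a ketene with a carbonyl compound to a beta-lactone.

Which new bonds appear, and between which atoms? Two bonds form. C5-C4 joins the fluorine-bearing carbon of the ketene to the aldehyde carbon. C2-O3 joins the central carbon of the ketene to the aldehyde oxygen.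

What happens to the two double bonds that these atoms bring along? C5-C2 drops to a single bond, and C4-O3 drops to a single bond. The double bond from C2 to the terminal oxygen stands in the drawn product as it stands in the ketene, and no bond of the dioxolane ring appears among those that change.

What is new in the product? A four-membered ring of C2, C5, C4 and O3 has closed. C2 is now a ring carbonyl carbon bonded to O3, C5 bears the fluorine and a hydrogen, and C4 bears the dioxolane ring and a hydrogen. C5 and C4 are stereocentres, each drawn with a defined configuration.

Both barriers are electronic energies in the gas phase, counted from the separated molecules, on geometries from B3LYP-D3(BJ)/def2-SVP. At M06-2X/def2-TZVP this step's barrier is 11.3 kcal/mol, at ωB97M-V/def2-TZVP 10.1 kcal/mol: a move by -1.2 kcal/mol. For that change the class's median is -0.9 kcal/mol over 357 steps computed alike; eight of ten lie between -1.3 kcal/mol and 0.0 kcal/mol; this step lies inside that span. Add the class's median to a barrier at M06-2X/def2-TZVP: in eight of ten or more of these steps the sum lay within 0.9 kcal/mol of the barrier at ωB97M-V/def2-TZVP; on a next step of the class allow for as much. Held against this step: the sum, 10.4 kcal/mol, lies 0.3 kcal/mol from the barrier at ωB97M-V/def2-TZVP, 10.1 kcal/mol: inside the allowance.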